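`C[CH2:3][CH2:1][N+:7](C)(C)[CH-:5]c1ccoc1`

H3-C5 has to form, and H3-C3 and C1-N7 have to break; I read that off `C[CH2:3][CH2:1][N+:7](C)(C)[CH-:5]c1ccoc1>>C[CH:3]=[CH2:1].C[N:7](C)[CH2:5]c1ccoc1`. I take the atoms one at a time. C5 carries the negative charge and the five-membered oxygen ring, and it is bonded to N7, which carries the positive charge. C1 is the methylene end on N7. C3 is its neighbour, holding H3 and a methyl group. So H3 travels from C3 to C5, N7 parts from C1, and C3-C1 rises to a double bond. What remains on the right are `C=CC` and `CN(C)Cc1ccoc1`.

The step drawn here, read from left to right, is an alpha',beta elimination of a free ammonium ylide over five centres, the ylide carbon taking the beta hydrogen, giving an alkene and a tertiary amine.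

Now I need energies for that change. The saddle point and the minima on both sides were optimised at B3LYP-D3(BJ)/def2-SVP, and I commit to that level as my reference. Every other level I use is a single point on those geometries. Two questions are open. How high is the barrier at each level? How far does each level stand from the reference?

I fix the convention now: the setting, unless another is named: electronic energy, B3LYP-D3(BJ)/def2-SVP, the gas phase, with a barrier measured from the reactant at its lowest located minimum. The reference level gives a barrier that comes to 8.0 kcal/mol above the reactant at its lowest located minimum, in electronic energy at B3LYP-D3(BJ)/def2-SVP in the gas phase. For the whole reaction I note a reaction energy that comes to -33.0 kcal/mol between the separate, relaxed molecules of the two sides, in electronic energy at B3LYP-D3(BJ)/def2-SVP in the gas phase.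

I go through the levels one at a time, beginning with those that share the reference's basis set.

Take B3LYP/def2-SVP. It gives a barrier that comes to 8.4 kcal/mol above the reactant at its lowest located minimum, in electronic energy at B3LYP/def2-SVP//B3LYP-D3(BJ)/def2-SVP in the gas phase. Beside it I note a reaction energy that comes to -41.4 kcal/mol between the separate, relaxed molecules of the two sides, in electronic energy at B3LYP/def2-SVP//B3LYP-D3(BJ)/def2-SVP in the gas phase. With B3LYP-D3(BJ)/def2-SVP as the reference, B3LYP/def2-SVP//B3LYP-D3(BJ)/def2-SVP moves the barrier, counted from the reactant at its lowest located minimum, by no more than 0.4 kcal/mol, in electronic energy in the gas phase: the two values count as about the same.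

Next is PBE0-D3(BJ)/def2-SVP. Here I find a barrier that comes to 10.2 kcal/mol above the reactant at its lowest located minimum, in electronic energy at PBE0-D3(BJ)/def2-SVP//B3LYP-D3(BJ)/def2-SVP in the gas phase. The two sides give a reaction energy that comes to -29.9 kcal/mol between the separate, relaxed molecules of the two sides, in electronic energy at PBE0-D3(BJ)/def2-SVP//B3LYP-D3(BJ)/def2-SVP in the gas phase. With B3LYP-D3(BJ)/def2-SVP as the reference, PBE0-D3(BJ)/def2-SVP//B3LYP-D3(BJ)/def2-SVP gives a barrier, counted from the reactant at its lowest located minimum, that is 2.2 kcal/mol higher, in electronic energy in the gas phase.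

Then ωB97X-D/def2-SVP. I get a barrier that comes to 13.5 kcal/mol above the reactant at its lowest located minimum, in electronic energy at ωB97X-D/def2-SVP//B3LYP-D3(BJ)/def2-SVP in the gas phase. For the two sides I have a reaction energy that comes to -32.4 kcal/mol between the separate, relaxed molecules of the two sides, in electronic energy at ωB97X-D/def2-SVP//B3LYP-D3(BJ)/def2-SVP in the gas phase. With B3LYP-D3(BJ)/def2-SVP as the reference, ωB97X-D/def2-SVP//B3LYP-D3(BJ)/def2-SVP gives a barrier, counted from the reactant at its lowest located minimum, that is 5.5 kcal/mol higher, in electronic energy in the gas phase.

Now I keep that name and change the basis set, which brings me to ωB97X-D/def2-TZVP. This level has a barrier that comes to 14.3 kcal/mol above the reactant at its lowest located minimum, in electronic energy at ωB97X-D/def2-TZVP//B3LYP-D3(BJ)/def2-SVP in the gas phase. The reaction comes with a reaction energy that comes to -34.2 kcal/mol between the separate, relaxed molecules of the two sides, in electronic energy at ωB97X-D/def2-TZVP//B3LYP-D3(BJ)/def2-SVP in the gas phase. With B3LYP-D3(BJ)/def2-SVP as the reference, ωB97X-D/def2-TZVP//B3LYP-D3(BJ)/def2-SVP gives a barrier, counted from the reactant at its lowest located minimum, that is 6.3 kcal/mol higher, in electronic energy in the gas phase.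

One level remains, M06-2X/def2-TZVP. I write down a barrier that comes to 15.5 kcal/mol above the reactant at its lowest located minimum, in electronic energy at M06-2X/def2-TZVP//B3LYP-D3(BJ)/def2-SVP in the gas phase. Its partner for the reaction is a reaction energy that comes to -32.8 kcal/mol between the separate, relaxed molecules of the two sides, in electronic energy at M06-2X/def2-TZVP//B3LYP-D3(BJ)/def2-SVP in the gas phase. With B3LYP-D3(BJ)/def2-SVP as the reference, M06-2X/def2-TZVP//B3LYP-D3(BJ)/def2-SVP gives a barrier, counted from the reactant at its lowest located minimum, that is 7.5 kcal/mol higher, in electronic energy in the gas phase.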